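Let us begin with what our forecaster has on the board: the structures and the bonds that change, and none of the calculation's numbers. We write the step out for everybody: `c1(S(=O)(C2=C(Cl)N[C@H]3SC=CN23)=O)c2c([n:1]ccc2)n(c1)[C@@H]1CN(CC)CCC1.[CH2:8]([Br:4])c1ccc(F)cc1>>c1cc[n+:1](c2n([C@@H]3CN(CCC3)CC)cc(S(C3N4[C@H](SC=C4)NC=3Cl)(=O)=O)c12)[CH2:8]c1ccc(F)cc1.[Br-:4]`. On the left stand the substrate and the fluorobenzyl bromide. On the right N1 bears a formal positive charge and carries the benzyl carbon C8, and bromide stands alone as an anion. N1-C8 forms and C8-Br4 breaks. As drawn, the step is an SN2 attack on an alkyl halide by the ring nitrogen of a pyridine-type ring.

What would someone with only these drawings say? The forecaster pictured N1 attacking C8 from the rear with bromide departing. It reasoned that nothing would stabilize the growing charge separation. The forecaster argued that the benzylic position should help and that both partial bonds should be fairly long. N1 should be a weaker nucleophile than simple pyridine since the sulfonyl group should withdraw electron density. The forecaster thought that the piperidinyl substituent beside N1 would impede the benzyl group, and that this should raise the barrier and lengthen the forming bond slightly. Contact with the benzyl ring and electrostatic help for the departing bromide should pull the other way. The forecaster reasoned that this attraction should offset much of the intrinsic cost. From that balance it guessed a net barrier, and it expected C8-Br4 to be stretched well beyond its normal length and N1-C8 to be clearly longer than its final length.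

Now we turn to the calculation. The source of both geometries and energies is OrbMol v2 (a neural network potential). Numbers mean gas-phase electronic energy, counted from the isolated molecules, if nothing else is said. How high is the climb? We write down a 24.4 kcal/mol barrier. The blind forecast of 18.0 kcal/mol for the barrier ended up 6.4 kcal/mol too low. The barrier comes from one starting conformer.

Next we draw the saddle point itself. The three reacting atoms make an angle N1-C8-Br4 of 158° at the transition state. GFN2-xTB provided charges and Wiberg bond orders. On that measure we have N1-C8 with a bond order of 0.34 at the transition state and C8-Br4 with a bond order of 0.44. And what of the charge on the two partners? The substrate has given up charge at the transition state, and the fluorobenzyl bromide has taken up charge at the transition state.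

Let us put the distances on the board, with the forming bond in view. For it we note N1-C8 measuring 1.50 Å at the product end and an N1-C8 distance of 1.98 Å in the transition state. The guess of 2.05 Å for N1-C8 proved 0.07 Å too long. The breaking bond comes next, with C8-Br4 at 1.96 Å at the reactant end of the path and a C8-Br4 distance of 2.61 Å in the transition state. The forecast of 2.50 Å for C8-Br4 lay 0.11 Å too short. The potential mimics ωB97M-V with def2-TZVPD.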